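What the forecaster saw first was this: `C[C:6](C)=[O+:5][O-:8].Fc1ccccc1C[OH:7]>>C[C:6](C)([O:5][OH:8])[O:7]Cc1ccccc1F`. It reasoned that the hydroxyl oxygen O7 would attack the electrophilic central carbon C6 while its proton H7 would migrate to the terminal oxygen O8.

The step drawn here, read from left to right, is a gas-phase addition of the O-H bond of a single water or alcohol molecule across a carbonyl oxide.

Partner A is `C[C:6](C)=[O+:5][O-:8]`, which bears O5, C6 and O8, and partner B is `[OH:7]Cc1ccccc1F`, which bears H7 and O7. As drawn, partner A carries two methyl groups on C6, and partner B is a benzyl alcohol with a fluorine on the ring carbon next to the one that bears the methylene group. Reading the two sides of the drawing, C6-O7 and O8-H7 form and O7-H7 breaks. C6-O5 drops to a single bond, and the product has a hydroperoxide end at O8.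

How high should the climb be? The forecaster expected the two methyl groups to make the carbonyl oxide less electrophilic, and that would raise the barrier above the simplest cases. The forecaster reasoned that the strong charge separation in the carbonyl oxide should still keep the addition easy. The ortho fluorine should withdraw electron density mildly, and the forecaster judged that its effects on the nucleophilicity and the acidity of the alcohol would largely offset. The forecaster concluded with a figure for the climb above the complex of the two partners.

What should the saddle point look like? The forecaster expected it to be early for a step that should release energy. The forecaster pictured the attack on C6 as the main motion, with that contact still long. The proton should only be starting to leave O7, and its transfer to O8 should come mainly behind the barrier.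

How high is the climb in the calculation? What follows is electronic energy at ωB97M-V/def2-TZVP on geometries from B3LYP-D3(BJ)/def2-SVP in the gas phase wherever nothing else is named, with each barrier counted from the complex of the two partners. The step meets a barrier of 13.2 kcal/mol in electronic energy above the complex of the two partners at ωB97M-V/def2-TZVP//B3LYP-D3(BJ)/def2-SVP in the gas phase. The blind forecast of 6.0 kcal/mol for the barrier in electronic energy above the complex of the two partners at ωB97M-V/def2-TZVP//B3LYP-D3(BJ)/def2-SVP in the gas phase came out 7.2 kcal/mol too low.

What lies beyond the barrier? The path ends in the product, with a reaction energy in electronic energy between the minima at the two ends of the path at ωB97M-V/def2-TZVP//B3LYP-D3(BJ)/def2-SVP in the gas phase that comes to -24.7 kcal/mol. The path runs in one stage, and its saddle point carries a single imaginary frequency of 616i cm-1.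

Which frontier orbitals of the separate partners face each other? On partner A stand the HOMO of partner A at -6.0 eV at B3LYP-D3(BJ)/def2-SVP and the LUMO of partner A at -1.6 eV at B3LYP-D3(BJ)/def2-SVP. On partner B stand the HOMO of partner B at -6.8 eV at B3LYP-D3(BJ)/def2-SVP and the LUMO of partner B at -0.6 eV at B3LYP-D3(BJ)/def2-SVP. The gap from the HOMO of partner B to the LUMO of partner A at B3LYP-D3(BJ)/def2-SVP, 5.2 eV, is smaller than the gap from the HOMO of partner A to the LUMO of partner B at B3LYP-D3(BJ)/def2-SVP, 5.5 eV.

Where do the atoms stand at the saddle point? Take the carbon and the attacking oxygen. The optimised structure has a C6-O7 distance of 2.07 Å at the transition state, on the way to a C6-O7 distance of 1.43 Å at the product end of the path. The blind forecast of 2.00 Å for C6-O7 at the transition state came out 0.07 Å too short, which counts as a hit.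

Now the bond that the proton leaves. The path opens with an O7-H7 distance of 0.99 Å at the reactant end of the path and reaches an O7-H7 distance of 1.12 Å at the transition state. The forecast of 1.05 Å for O7-H7 came out 0.07 Å too short, which counts as a hit.

And the oxygen that receives the proton? The saddle point has an O8-H7 distance of 1.36 Å, and the path closes with an O8-H7 distance of 0.98 Å at the product end of the path.

Which atoms carry the motion across the saddle point? O8-H7 makes up 61% of the stretching of the three forming and breaking bonds in the imaginary mode, and O7-H7 makes up 33% of the stretching of the three forming and breaking bonds in the imaginary mode. For the carbon and the attacking oxygen, C6-O7 makes up 6% of the stretching of the three forming and breaking bonds in the imaginary mode. By this measure, the forecaster's guess that the attack on C6 would be the main motion does not hold.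

Has charge passed from one partner to the other? By bond order is meant the Wiberg bond order in the IAO basis, by charge the IAO charge, at B3LYP-D3(BJ)/def2-SVP. The computed structure places a net charge of 0.01 e on partner A at the transition state and a net charge of -0.01 e on partner B at the transition state. Atom by atom, the attacking oxygen pairs O7 with a charge of -0.56 e at the reactant end of the path with O7 with a charge of -0.51 e at the transition state. The central carbon pairs C6 with a charge of 0.36 e at the reactant end of the path with C6 with a charge of 0.42 e at the transition state.

What remains is the distance covered by each bond. The saddle point shows C6-O7 with a bond order of 0.29, O8-H7 with a bond order of 0.34 and O7-H7 with a bond order of 0.54. The old double bond of the carbonyl oxide stands as C6-O5 with a bond order of 1.35. C6-O7 has covered 31% of the way to its product bond order, and O8-H7 has covered 31% of the way to its product bond order. O7-H7 has covered 29% of the way to its product bond order. On average the three forming and breaking bonds stand at 31% of their change in bond order. On the position of the saddle point along the path: the blind forecast that the transition state would be early holds: the saddle point is early.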